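`[CH:2]#[N+:4][NH-:6].CC(=O)c1ccc([C:1]#[C:5]C)cc1`

The reactant end of the path holds two separate molecules. One is a chain of three atoms, C2, N4 and N6, with a hydrogen on each end atom, a formal positive charge on N4 and a formal negative charge on N6. The other is an alkyne: C1 bears a benzene ring with an acetyl group at the opposite ring position, and C5 bears a methyl group. The reaction as drawn is `[CH:2]#[N+:4][NH-:6].CC(=O)c1ccc([C:1]#[C:5]C)cc1>>CC(=O)c1ccc(-[c:1]2[cH:2][n:4][nH:6][c:5]2C)cc1`. The step drawn here, read from left to right, is a 1,3-dipolar cycloaddition of a nitrile imine to an alkyne. Two bonds form, C2-C1 and N6-C5. C2 and N6 are the end atoms of the chain, C1 and C5 are the carbons of the alkyne, and N4 stands between C2 and N6 with no new bond of its own. A ring of five atoms closes on the right of the arrow, running C1, C2, N4, N6, C5, so the methyl-bearing carbon ends up joined to nitrogen and the carbon with the benzene ring to C2. C1-C5 and C2-N4 are drawn as triple bonds on the left of the arrow and as ring bonds on the right. The product carries no formal charge, and the acetyl group appears unchanged on both sides.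

For what comes next, the level is B3LYP-D3(BJ)/def2-SVP in the gas phase, the energies are given in electronic energy and a barrier is counted from the complex of the two partners, unless something else is named. In the same way, by bond order is meant the Wiberg bond order in the IAO basis. The pairs to look at are C2 with C1 and N6 with C5. 1% into the stretch of the path in which the bonds change, the electronic energy at B3LYP-D3(BJ)/def2-SVP in the gas phase stands at 10.9 kcal/mol above the complex of the two partners; C2-C1 is 2.60 Å long (bond order 0.07), N6-C5 is 2.60 Å long (0.07). Where on the path does the transition state lie? The transition state comes at 22% of the stretch of the path in which the bonds change. How high does it stand? The calculation gives a barrier of 14.3 kcal/mol above the complex of the two partners, in electronic energy at B3LYP-D3(BJ)/def2-SVP in the gas phase. Beside this value stands a barrier of 15.1 kcal/mol above the complex of the two partners, in electronic energy at ωB97M-V/def2-TZVP//B3LYP-D3(BJ)/def2-SVP in the gas phase. How far have the bond changes come at the transition state? Judged by how far the bond changes have come at the transition state, 16% on average (under 40% early, over 60% late), the transition state is early; the per cent of the stretch says where it lies on the way, which is another measure. Along the path the bonds change in one stage. Across the barrier, the pairs to look at are again C2 with C1 and N6 with C5. 96% into the stretch of the path in which the bonds change, the electronic energy at B3LYP-D3(BJ)/def2-SVP in the gas phase stands at 78.8 kcal/mol below the complex of the two partners; C2-C1 is 1.48 Å long (bond order 1.21), N6-C5 is 1.49 Å long (1.15). At 96% of that stretch the path is not yet at its end: the energy there lies 22.1 kcal/mol above the minimum at the product end of the path. The step has a -100.9 kcal/mol reaction energy between the minima at the two ends of the path, in electronic energy at B3LYP-D3(BJ)/def2-SVP in the gas phase.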